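I start with what the forecaster could see, and what not. It saw the two drawn structures, the list of bonds that change, the method and the medium. It saw no energy, no length, no bond order.

Here is the starting material: `[H]/N=C(N=[C:3](C)[CH3:6])\[N:5]=[N:1]/[H]`. An open chain. C3 is an imine carbon with two methyl groups, and C6 is one of them. N1 is the outer nitrogen of the azo unit and carries a hydrogen. N5 is its neighbour.

Here is what comes out: `[H]/N=C1/N=[C:3](C)[N@@H+:1]([CH3:6])[N-:5]1`. A five-membered ring as drawn. N1 now bears a formal positive charge, N5 a formal negative one. I read off the changes. C3-N1 forms. C6-N1 forms. C6-C3 breaks. The methyl group moves from carbon to nitrogen in the same step in which the ring closes.

Now the forecast, retold. The forecaster reasoned that the methyl group would have to pass through a three-centre arrangement between C3 and N1. It reasoned that an alkyl group should be poor at such bridging, since it would have no lone pair and no pi system to lend. The forecaster thought the separated charges of the product should be costly without a surrounding medium, so the step should run strongly uphill. The forecaster concluded that an uphill step with a poorly supported bridge should have a late transition state. It expected the ring bond C3-N1 to be largely made there, close to a single bond. It expected the methyl group to be far on its way, with C6-N1 still clearly stretched. The barrier should be very high.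

I move on to the optimised saddle point. I take the geometry before anything else. The migrating carbon comes out with C6-N1 at 1.98 Å at the transition state. On that distance, the forecast of 2.05 Å for C6-N1 was 0.07 Å too long, which counts as a hit.

Next the ring bond. The same structure has C3-N1 at 2.37 Å. The forecast of 1.65 Å for C3-N1 was 0.72 Å too short.

The old bond of the methyl group is still to check. I find C6-C3 at 2.25 Å.

How does the saddle point move? The frequency analysis yields a single imaginary frequency of 579i cm-1. Within that mode, C6-N1 makes up 67% of the stretching of the three forming and breaking bonds in the imaginary mode, and C3-N1 makes up 3% of the stretching of the three forming and breaking bonds in the imaginary mode.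

Lengths are one measure. Bond orders are another. A convention is needed: bond orders are Wiberg bond orders in the IAO basis and charges are IAO charges, at B3LYP-D3(BJ)/def2-SVP. With it, C6-N1 has made 51% of its change in bond order at the transition state, and C3-N1 has made 17% of its change in bond order. For the breaking bond, C6-C3 has made 67% of its change in bond order. As for the ring bond and the methyl transfer, along the path C3-N1 lags behind C6-N1.

Where does that place the saddle point on the way from chain to ring? On average the three forming and breaking bonds stand at 45% of their change in bond order at the transition state. The blind forecast that the transition state would be late does not hold: this is a central transition state.

Only the energies remain. I fix the convention: barriers are counted from the minimum at the reactant end of the path; unless something else is named they are given in electronic energy, in the gas phase, at ωB97M-V/def2-TZVP//B3LYP-D3(BJ)/def2-SVP. The two ends of the path are separated by a reaction energy in electronic energy between the minima at the two ends of the path at ωB97M-V/def2-TZVP//B3LYP-D3(BJ)/def2-SVP in the gas phase that comes to 10.9 kcal/mol. For the climb to the saddle point the calculation gives a barrier in electronic energy above the minimum at the reactant end of the path at ωB97M-V/def2-TZVP//B3LYP-D3(BJ)/def2-SVP in the gas phase that comes to 88.4 kcal/mol. Set against this number, the blind forecast of 55.0 kcal/mol for the barrier in electronic energy above the minimum at the reactant end of the path at ωB97M-V/def2-TZVP//B3LYP-D3(BJ)/def2-SVP in the gas phase was 33.4 kcal/mol too low.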